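`COC(=O)[N:2]=[N+:3]=[N-:1].CC(=O)N(C)[CH:5]=[CH2:7]`

The ester group stands on N2 of `COC(=O)[N:2]=[N+:3]=[N-:1]`, and N3 links N2 to the end nitrogen N1. In `[CH2:7]=[CH:5]N(C)C(C)=O` the amide nitrogen stands on C5, and C7 is the methylene end of the double bond. The reaction as drawn is `COC(=O)[N:2]=[N+:3]=[N-:1].CC(=O)N(C)[CH:5]=[CH2:7]>>COC(=O)[N:2]1[N:3]=[N:1][CH2:7][C@@H:5]1N(C)C(C)=O`.

Which bonds must change? Two bonds form, N2-C5 and N1-C7, and the product carries a ring of five atoms. N2-N3 drops to a single bond, and C5-C7 drops to a single bond.

As drawn, from left to right, this step is a 1,3-dipolar cycloaddition of an azide to an alkene.

How high should the climb be, and how much energy should the step release? The forecaster reasoned that the ester group on N2 would withdraw electron density from the azide and make it a good electron acceptor. It reasoned that the lone pair of the amide nitrogen would push density into the vinyl group. This pairing should bring the barrier below that of a plain alkyl azide with an unactivated alkene. Some asynchronicity and some loss of the amide conjugation should still push the barrier back up. The forecaster judged that trading two pi bonds for two sigma bonds would be strongly favourable. Lost delocalization in the azide and lost conjugation at the amide should offset part of that gain.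

So what does the calculation say of the climb? Unless the sentence names something else, read every energy as electronic energy at ωB97M-V/def2-TZVP on geometries from B3LYP-D3(BJ)/def2-SVP in the gas phase and every barrier as measured from the separated molecules. The calculation finds a 21.1 kcal/mol barrier above the separated molecules, in electronic energy at ωB97M-V/def2-TZVP//B3LYP-D3(BJ)/def2-SVP in the gas phase. For this climb, the blind forecast of 17.0 kcal/mol for the barrier in electronic energy above the separated molecules at ωB97M-V/def2-TZVP//B3LYP-D3(BJ)/def2-SVP in the gas phase came out 4.1 kcal/mol too low.

Does the number depend on the method applied to the same structures? On the geometries optimised at B3LYP-D3(BJ)/def2-SVP, the saddle point's and those of the minima on both sides, the barrier in electronic energy above the separated molecules in the gas phase comes to 13.9 kcal/mol at B3LYP-D3(BJ)/def2-SVP, 19.7 kcal/mol at M06-2X/6-311+G(d,p), 17.3 kcal/mol at M06-2X/6-31G(d) and 21.1 kcal/mol at ωB97M-V/def2-TZVP.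

How far does each step away from the geometry's own level move the barrier? With B3LYP-D3(BJ)/def2-SVP as the reference, M06-2X/6-31G(d)//B3LYP-D3(BJ)/def2-SVP gives a barrier, counted from the separated molecules, that is 3.4 kcal/mol higher, in electronic energy in the gas phase. In the same comparison, with B3LYP-D3(BJ)/def2-SVP as the reference, M06-2X/6-311+G(d,p)//B3LYP-D3(BJ)/def2-SVP gives a barrier, counted from the separated molecules, that is 5.8 kcal/mol higher, in electronic energy in the gas phase.

What does a surrounding continuum do to the barrier? The barrier, counted from the separated molecules, rises by 1.7 kcal/mol on the way from the gas phase into a conductor-like polarizable continuum model of acetonitrile, at B3LYP-D3(BJ)/def2-SVP, in electronic energy. The barrier, counted from the separated molecules, moves by 0.0 kcal/mol on the way from the gas phase into the SMD (solvation model based on density) continuum model of acetonitrile, at B3LYP-D3(BJ)/def2-SVP, in electronic energy: the two values count as about the same. A second medium repeats the comparison. The barrier, counted from the separated molecules, rises by 1.1 kcal/mol on the way from the gas phase into a conductor-like polarizable continuum model of toluene, at B3LYP-D3(BJ)/def2-SVP, in electronic energy. The barrier, counted from the separated molecules, moves by 0.1 kcal/mol on the way from the gas phase into the SMD (solvation model based on density) continuum model of toluene, at B3LYP-D3(BJ)/def2-SVP, in electronic energy: the two values count as about the same.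

Where does the step lead? The path closes with a reaction energy of -24.9 kcal/mol between the minima at the two ends of the path, in electronic energy at ωB97M-V/def2-TZVP//B3LYP-D3(BJ)/def2-SVP in the gas phase. Beside it stands a reaction energy of -18.4 kcal/mol between the minima at the two ends of the path, in electronic energy at B3LYP-D3(BJ)/def2-SVP in the gas phase. The step also shows a reaction energy of -29.4 kcal/mol between the separate, relaxed molecules of the two sides, in electronic energy at ωB97M-V/def2-TZVP//B3LYP-D3(BJ)/def2-SVP in the gas phase. The blind forecast of -30.0 kcal/mol for the reaction energy in electronic energy between the separate, relaxed molecules of the two sides at ωB97M-V/def2-TZVP//B3LYP-D3(BJ)/def2-SVP in the gas phase came out 0.6 kcal/mol too low, which counts as a hit.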